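In `CC[C:6]1=[CH:9][CH:1]=[CH:5][C@:2]1(C)[C:3](=O)OC` the bond to break is C3-C2, and the bond to form joins C3, the ester carbon, to a ring neighbour of C2. I read the ring atom by atom. The drawn ring has five carbon atoms. As drawn, C6-C9 and C1-C5 are its double bonds. C2 carries the methyl group and the ester group. C2 has two ring neighbours, C5 and C6. C5 carries a hydrogen. C6 carries the ethyl group. That gives me a fork, and I take each branch in turn.

Branch one is C5, the shift away from the group: `CC[C:6]1=[CH:9][CH:1]=[CH:5][C@:2]1(C)[C:3](=O)OC>>CC[C:6]1=[C:2](C)[C@@H:5]([C:3](=O)OC)[CH:1]=[CH:9]1`. C3-C5 forms and C3-C2 breaks. C2-C6 rises to a double bond, and so does C1-C9. C5-C1 drops to a single bond, and so does C9-C6. I arrive at `CC[C:6]1=[C:2](C)[C@@H:5]([C:3](=O)OC)[CH:1]=[CH:9]1`, with the hydrogen and the ester group both on C5.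

Branch two is C6, the shift onto the substituted carbon: `CC[C:6]1=[CH:9][CH:1]=[CH:5][C@:2]1(C)[C:3](=O)OC>>CC[C@@:6]1([C:3](=O)OC)[CH:9]=[CH:1][CH:5]=[C:2]1C`. C3-C6 forms and C3-C2 breaks. C2-C5 rises to a double bond, and so does C9-C1. C6-C9 drops to a single bond, and so does C1-C5. I arrive at `CC[C@@:6]1([C:3](=O)OC)[CH:9]=[CH:1][CH:5]=[C:2]1C`, with the ethyl group and the ester group both on C6. Each product still has a ring of five carbon atoms and two ring double bonds.

The fork is fixed, and I write down what is open. How far has each new bond come at its transition state? How high is each barrier? Which path does the calculation favour?

I need a measure for the bonds. Bond orders are Wiberg bond orders in the IAO basis, at B3LYP-D3(BJ)/def2-SVP. I start with the shift away from the group. C3-C5 has made 48% of its change in bond order at the transition state of the shift away from the group path. And the bond that breaks, C3-C2? C3-C2 and C3-C5 are about equally far along at the transition state of the shift away from the group path. I note that and turn to the shift onto the substituted carbon. C3-C6 has made 44% of its change in bond order at the transition state of the shift onto the substituted carbon path. Where does each saddle point stand on its path? The transition state is central in both paths.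

Now the heights, and I need the convention for them. Unless something else is named, an energy here is an electronic energy at ωB97M-V/def2-TZVP on geometries from B3LYP-D3(BJ)/def2-SVP in the gas phase, and a barrier is counted from the reactant at its lowest located minimum. Side by side, going from the shift onto the substituted carbon path to the shift away from the group path lowers the barrier in electronic energy above the reactant at its lowest located minimum at ωB97M-V/def2-TZVP//B3LYP-D3(BJ)/def2-SVP in the gas phase by 1.7 kcal/mol, from 33.8 kcal/mol to 32.1 kcal/mol. On the fork itself, the shift away from the group path is favoured over the shift onto the substituted carbon path, of the paths computed.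

What differs between the two transition states? I start with the two bonds in motion. The two paths are about the same in the mean share of their change in bond order that the two forming and breaking bonds have made and the share of its change in bond order that C3-C2 has made, all at the transition state. How evenly do the bonds of each path change at the saddle point? The synchronicity at the transition state of the shift away from the group path, 0.96, is larger than that at the transition state of the shift onto the substituted carbon path, 0.89. I commit to that and look at the two ends of each shift. The reaction energy in electronic energy between the separate, relaxed molecules of the two sides at ωB97M-V/def2-TZVP//B3LYP-D3(BJ)/def2-SVP in the gas phase on the shift away from the group path, -1.3 kcal/mol, is lower than that on the shift onto the substituted carbon path, -0.1 kcal/mol. One last comparison of the barriers remains. The barrier in electronic energy above the reactant at its lowest located minimum at B3LYP-D3(BJ)/def2-SVP in the gas phase on the shift onto the substituted carbon path, 31.1 kcal/mol, is higher than that on the shift away from the group path, 29.7 kcal/mol.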